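`O=[C:8]1[CH:5]=[C:3](c2ccccc2)[C@@H:7]1Br`

C8 carries the ring carbonyl. C7, bonded to C8, is the saturated ring carbon, with a bromine and a hydrogen on it. C3 carries a phenyl group and is double-bonded to C5, which bears a hydrogen. The drawn ring is four-membered. The reaction as drawn: `O=[C:8]1[CH:5]=[C:3](c2ccccc2)[C@@H:7]1Br>>O=[C:8]=[CH:5]/[C:3](c1ccccc1)=[CH:7]/Br`.

The step drawn here, read from left to right, is an electrocyclic ring opening of a cyclobutenone to a vinylketene.

Reading the two sides: C8-C7 breaks, C8-C5 rises to a double bond, C3-C7 rises to a double bond, and C5-C3 drops to a single bond. C7 keeps its bromine and C3 keeps its phenyl group.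

From the structures the forecaster reasoned that bromine on C7 would rotate outward as the ring opens. The forecaster judged the drawn product to carry that outward arrangement. The phenyl group on C3 should lower the energy through conjugation with the opened chain. The carbonyl at C8 should ease the opening as ketene character develops. Against these helps, the forecaster expected the making of a ketene to cost energy. The forecaster expected the opening of the small ring to cancel nearly all of that cost. So the product side should lie close to the reactant, slightly uphill. The forecaster guessed the barrier from these helps and costs.

How high is the saddle point? Unless something else is named, an energy here is an electronic energy at ωB97M-V/def2-TZVP on geometries from B3LYP-D3(BJ)/def2-SVP in the gas phase, and a barrier is counted from the reactant at its lowest located minimum. The calculation gives a barrier of 26.9 kcal/mol in electronic energy above the reactant at its lowest located minimum at ωB97M-V/def2-TZVP//B3LYP-D3(BJ)/def2-SVP in the gas phase. The blind forecast of 26.0 kcal/mol for the barrier in electronic energy above the reactant at its lowest located minimum at ωB97M-V/def2-TZVP//B3LYP-D3(BJ)/def2-SVP in the gas phase was 0.9 kcal/mol too low, which counts as a hit.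

That is the bare electronic number, and the other kinds of energy start from it. Zero-point energy is the vibrational energy a molecule keeps even in its lowest vibrational state. With that term included, the step shows a barrier of 25.2 kcal/mol in electronic energy with zero-point energy above the reactant at its lowest located minimum at ωB97M-V/def2-TZVP//B3LYP-D3(BJ)/def2-SVP in the gas phase. Seen as a shift, going from electronic energy to electronic energy with zero-point energy at B3LYP-D3(BJ)/def2-SVP in the gas phase lowers the barrier, counted from the reactant at its lowest located minimum, by 1.7 kcal/mol.

Enthalpy comes next, with a barrier of 25.2 kcal/mol in enthalpy above the reactant at its lowest located minimum at ωB97M-V/def2-TZVP//B3LYP-D3(BJ)/def2-SVP in the gas phase. Free energy follows, and the harmonic treatment has a barrier of 25.3 kcal/mol in free energy (harmonic, 1 atm) above the reactant at its lowest located minimum at ωB97M-V/def2-TZVP//B3LYP-D3(BJ)/def2-SVP in the gas phase. Treating the low modes differently gives a barrier of 25.2 kcal/mol in free energy (low modes after Grimme, 1 atm) above the reactant at its lowest located minimum at ωB97M-V/def2-TZVP//B3LYP-D3(BJ)/def2-SVP in the gas phase. With the other standard state come a barrier of 25.3 kcal/mol in free energy (harmonic, 1 M) above the reactant at its lowest located minimum at ωB97M-V/def2-TZVP//B3LYP-D3(BJ)/def2-SVP in the gas phase and a barrier of 25.2 kcal/mol in free energy (low modes after Grimme, 1 M) above the reactant at its lowest located minimum at ωB97M-V/def2-TZVP//B3LYP-D3(BJ)/def2-SVP in the gas phase.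

Now for where the step leads. The opening costs a 5.1 kcal/mol reaction energy in electronic energy between the minima at the two ends of the path at ωB97M-V/def2-TZVP//B3LYP-D3(BJ)/def2-SVP in the gas phase. Beside it stands a 4.7 kcal/mol reaction energy in electronic energy between the minima at the two ends of the path at B3LYP-D3(BJ)/def2-SVP in the gas phase. The step also has a 3.4 kcal/mol reaction energy in electronic energy between the separate, relaxed molecules of the two sides at ωB97M-V/def2-TZVP//B3LYP-D3(BJ)/def2-SVP in the gas phase. The blind forecast of 2.0 kcal/mol for the reaction energy in electronic energy between the separate, relaxed molecules of the two sides at ωB97M-V/def2-TZVP//B3LYP-D3(BJ)/def2-SVP in the gas phase was 1.4 kcal/mol too low, which counts as a hit.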